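`CC(C)=[C:6]=[O:9].O=[C:2]=[CH:8]Br`

Which of the bonds C8-C6, C2-O9, C8-C2 and C6-O9 are made, and which lose bond order, in `CC(C)=[C:6]=[O:9].O=[C:2]=[CH:8]Br>>CC(C)=[C:6]1[O:9][C:2](=O)[C@H:8]1Br`? As drawn, from left to right, this step is a [2+2] cycloaddition of two ketenes to a 4-alkylidene beta-lactone (the diketene type).

Two bonds have to be made: C8-C6 and C2-O9 form. Two existing bonds change their order: C8-C2 drops to a single bond, and C6-O9 drops to a single bond. No bond breaks outright, and neither molecule loses an atom.

The molecule `CC(C)=[C:6]=[O:9]` is dimethylketene. Its backbone is a chain of three atoms joined by two consecutive double bonds: the unlabelled carbon that carries the two methyl groups, then C6, then O9. C6 bears no hydrogen and no substituent of its own, and O9 is a terminal oxygen bonded to C6 alone.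

The molecule `O=[C:2]=[CH:8]Br` is bromoketene, with the same kind of chain: an unlabelled oxygen, then C2, then C8. C2 bears no hydrogen. C8 carries the bromine and the one hydrogen of this molecule, so the halogen stands directly on a reacting atom, whereas the two methyl groups stand one atom away from C6.

Each ketene therefore offers one of its two double bonds to the reaction: dimethylketene its carbon-oxygen bond, bromoketene its carbon-carbon bond. The other double bond of each molecule stays as drawn.

The ring in `CC(C)=[C:6]1[O:9][C:2](=O)[C@H:8]1Br` is new and has four members, three carbons and one oxygen. In it, C6 bears the double bond to the carbon with the two methyl groups, O9 is the ring oxygen, C2 bears the carbonyl oxygen, and C8 bears the bromine and the hydrogen and is drawn as a stereocentre.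

Both barriers count from the separated molecules, at B3LYP-D3(BJ)/def2-SVP in the gas phase, with geometries and harmonic frequencies of that level; in this class two molecules meet at the saddle point. Added here is the change in zero-point energy, the energy that a molecule's vibrations keep even at absolute zero. This reaction's barrier: 17.9 kcal/mol in electronic energy, 18.7 kcal/mol with zero-point energy; the correction is +0.8 kcal/mol. 272 reactions counted for the class: a median correction of +1.3 kcal/mol, four in five between +0.8 kcal/mol and +1.9 kcal/mol. A margin of 0.6 kcal/mol around the electronic barrier plus 1.3 kcal/mol took in at least four in five of these reactions: keep it for a further reaction. For this reaction the sum is 19.2 kcal/mol, the computed barrier 18.7 kcal/mol: a gap of 0.5 kcal/mol, inside the margin.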